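Here is today's case, so keep your eyes on the structures: `CO[B:7](OC)[CH2:3][C:2](c1c(F)c(F)c(F)c(F)c1F)=[O:8]>>CO[B:7](OC)[O:8][C:2](c1c(F)c(F)c(F)c(F)c1F)=[CH2:3]`. What sits on the reacting atoms? On the left, B7 carries two methoxy groups and is bonded to C3, a methylene carbon. C3 is bonded to C2, the carbonyl carbon, and C2 carries O8 as its doubly bonded oxygen, along with a pentafluorophenyl ring. Now look at the right-hand side. B7 still has its two methoxy groups, and its third partner is O8. C3 is now a methylene end, and C2 still holds the ring. The step drawn here, read from left to right, is a 1,3-shift of boron from carbon to oxygen in an alpha-boryl ketone.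

What has to change? The B7-O8 bond forms and the B7-C3 bond breaks. In the drawing, C3-C2 rises to a double bond and C2-O8 drops to a single bond.

That leaves you with some questions. How high is the saddle point between these two structures? Is that height one number, or does it shift with the method? And where does the step end?

Let us fix our terms: energies are given in electronic energy at ωB97M-V/def2-TZVP//B3LYP-D3(BJ)/def2-SVP in the gas phase, unless something else is named, and a barrier is counted from the minimum at the reactant end of the path. For the saddle point of this step, the calculation gives a 28.4 kcal/mol barrier in electronic energy above the minimum at the reactant end of the path at ωB97M-V/def2-TZVP//B3LYP-D3(BJ)/def2-SVP in the gas phase.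

Is that the barrier? It is one correct way of quoting it. Now hold the geometries fixed and change the method of the energy. The barrier in electronic energy above the minimum at the reactant end of the path in the gas phase, always with the saddle point and the minima on both sides as optimised at B3LYP-D3(BJ)/def2-SVP, comes to 29.8 kcal/mol at B3LYP-D3(BJ)/def2-SVP, 28.4 kcal/mol at B3LYP/6-31G(d), 27.2 kcal/mol at M06-2X/def2-TZVP, 32.9 kcal/mol at ωB97X-D/6-311+G(d,p) and 28.4 kcal/mol at ωB97M-V/def2-TZVP.

How does each compare with the method that made the geometries? Take them one at a time. Going from B3LYP-D3(BJ)/def2-SVP to B3LYP/6-31G(d)//B3LYP-D3(BJ)/def2-SVP, in electronic energy in the gas phase, lowers the barrier, counted from the minimum at the reactant end of the path, by 1.4 kcal/mol. Next, going from B3LYP-D3(BJ)/def2-SVP to M06-2X/def2-TZVP//B3LYP-D3(BJ)/def2-SVP, in electronic energy in the gas phase, lowers the barrier, counted from the minimum at the reactant end of the path, by 2.6 kcal/mol. And the last of these comparisons? Going from B3LYP-D3(BJ)/def2-SVP to ωB97X-D/6-311+G(d,p)//B3LYP-D3(BJ)/def2-SVP, in electronic energy in the gas phase, raises the barrier, counted from the minimum at the reactant end of the path, by 3.1 kcal/mol.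

Where does the step lead? The step ends with a -12.6 kcal/mol reaction energy in electronic energy between the minima at the two ends of the path at B3LYP-D3(BJ)/def2-SVP in the gas phase. The calculation also assigns it a -11.7 kcal/mol reaction energy in electronic energy between the minima at the two ends of the path at ωB97M-V/def2-TZVP//B3LYP-D3(BJ)/def2-SVP in the gas phase.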